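`C[C:9](=[O:1])[C:6](C(F)(F)F)=[C:4]=[O:5].C[C:2]#[CH:3]>>C[c:9]1[o:1][c:2](C)[cH:3][c:4](=[O:5])[c:6]1C(F)(F)F`

`C[C:9](=[O:1])[C:6](C(F)(F)F)=[C:4]=[O:5].CO[C:2]#[CH:3]>>CO[c:2]1[o:1][c:9](C)[c:6](C(F)(F)F)[c:4](=[O:5])[cH:3]1`

Taken from left to right as drawn, the one reaction is a [4+2] cycloaddition of an alpha-oxoketene with an alkyne to a 4H-pyran-4-one and so is the other.

The left-hand side of both holds the same alpha-oxoketene, `C[C:9](=[O:1])[C:6](C(F)(F)F)=[C:4]=[O:5]`, in which C9 bears the carbonyl oxygen O1, C6 bears the trifluoromethyl group, and C4 bears the oxygen O5. Its partner is an alkyne with C2 at the substituted end and C3 at the end that carries hydrogen: `C[C:2]#[CH:3]` in the methyl member, `CO[C:2]#[CH:3]` in the methoxy member. The right-hand side is a single six-membered ring, `C[c:9]1[o:1][c:2](C)[cH:3][c:4](=[O:5])[c:6]1C(F)(F)F` in the methyl member and `CO[c:2]1[o:1][c:9](C)[c:6](C(F)(F)F)[c:4](=[O:5])[cH:3]1` in the methoxy member. Two bonds are new on the right-hand side of both, O1-C2 and C4-C3, and they close the ring through O1, C2, C3, C4, C6 and C9. No atoms bonded on the left-hand side are unbonded on the right-hand side; what is gone is multiple bonding. O1-C9 drops to a single bond, and so does C6-C4; C2-C3 is a triple bond on the left and a double bond on the right; C9-C6 rises to a double bond. The one group changed is the group on C2: methyl in the methyl member, methoxy in the methoxy member. On each side the group is attached directly to C2, one of the atoms whose bonds change, and on the right-hand side that atom is the ring carbon between O1 and C3.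

Structures are not part of the comparison: reactants and products are the gas-phase ones in both media; lower means further towards the negative; at 1.0 kcal/mol or less apart, two reaction energies are too close to call; either member's reaction energy is a difference between the separate, relaxed molecules of the two sides: right-hand side less left-hand side; neither the kind of energy nor the level changes: each number is an electronic reaction energy at B3LYP-D3(BJ)/def2-SVP.

For the reaction energy in the gas phase the calculation returns -62.9 kcal/mol for the methyl member and -73.4 kcal/mol for the methoxy member; the difference comes to 10.5 kcal/mol, and the lower value belongs to the methoxy member.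

In a conductor-like polarizable continuum model of acetonitrile the methyl member shows a reaction energy of -64.6 kcal/mol, the methoxy member one of -75.4 kcal/mol, so that the methoxy member lies 10.8 kcal/mol lower.

The difference, the methoxy member's reaction energy less the methyl member's, is itself a reaction energy: that of a formal exchange, the methoxy member's reaction run forwards and the methyl member's run backwards.

Between the gas phase and the conductor-like model of acetonitrile the shifts in reaction energy are -1.7 kcal/mol for the methyl member, -2.0 kcal/mol for the methoxy member; the difference reads -10.5 kcal/mol in the gas phase and -10.8 kcal/mol in the conductor-like model of acetonitrile and so changes by 0.3 kcal/mol.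

From 229 reactions of this class 333 pairs were formed and counted: signs aside, the median is 0.9 kcal/mol for a reaction energy's shift and 0.4 kcal/mol for a difference's change, and 1.1 kcal/mol bounds the change in eight pairs out of ten; a lower member can be named in the gas phase in 217 pairs: in the conductor-like model of acetonitrile the same member is lower in 196, the other in 1, and the call is too close in 20; this pair is part of that count.

If a further pair from the class is to be judged, take the difference in the conductor-like model of acetonitrile to be its value in the gas phase: within 1.1 kcal/mol of that value eight times out of ten; the ranking is kept in 196 of 217 ranked pairs; single reaction energies are shifted at least twice as much, 0.9 kcal/mol against 0.4 kcal/mol in the median; the counts compare one setting with the other and give no verdict on the continuum model.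

For this pair the rule is off by 0.3 kcal/mol, a miss within the 1.1 kcal/mol that covers eight pairs in ten; the ranking is the same both times: the methoxy member lies lower in the gas phase and in the conductor-like model of acetonitrile.

How often such an estimate holds was counted on some computed cases of the class; for further cases it may hold less often.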